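`CCc1cccc[c:8]1-[c:4]1[n:9][o:1][c:7](=O)[o:5]1`

Notes on this step, for later. The reactant holds a five-membered ring. Going round it gives C4, N9, O1, C7 and O5, and C7 also carries a carbonyl oxygen. C4 bears the aryl ring through C8, and the ring carbon next to C8 carries an ethyl group. As drawn: `CCc1cccc[c:8]1-[c:4]1[n:9][o:1][c:7](=O)[o:5]1>>CCc1cccc[c:8]1[N:9]=[C:4]=[O:5].O=[C:7]=[O:1]`. The step drawn here, read from left to right, is a loss of carbon dioxide from a dioxazolone to an isocyanate (the Lossen type). Read off the two sides: the C8-N9 bond forms, while C8-C4, N9-O1 and C7-O5 break. C4-O5 and O1-C7 gain double-bond character.

The forecaster judged N9-O1 to be the weakest link of the ring. N9-O1 should stretch first, and that should pull the aryl ring toward N9. The forecaster argued that C8-N9 would lag behind N9-O1. It reasoned that loss of C8-C4 and C7-O5 would lag as well. The forecaster expected N9-O1 to be largely gone at the saddle point and the product bonds to be still unformed, so the transition state should lie about midway. The path would then run in two recognizable stages. The forecaster assumed that gentle heating should break such a ring, and it inferred the height of the barrier from that.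

Now the calculation. Barriers are counted from the minimum at the reactant end of the path; unless something else is named they are given in electronic energy, in the gas phase, at B3LYP-D3(BJ)/def2-SVP. Charges are IAO charges and bond orders are Wiberg bond orders in the IAO basis. Keep an eye on C8 and N9: 2% into the stretch of the path in which the bonds change, the electronic energy at B3LYP-D3(BJ)/def2-SVP in the gas phase stands at 8.6 kcal/mol above the minimum at the reactant end of the path; C8-N9 is 2.39 Å long (bond order 0.01), C8-C4 is 1.50 Å long (0.99), N9-O1 is 1.48 Å long (0.94), C7-O5 is 1.50 Å long (0.84).

Where does the transition state lie? The transition state comes at 32% of the stretch of the path in which the bonds change. As to its position, the blind forecast that the transition state would be central holds: judged by how far the bond changes have come, the transition state is central. The calculation puts the climb at a barrier in electronic energy above the minimum at the reactant end of the path at B3LYP-D3(BJ)/def2-SVP in the gas phase that comes to 37.5 kcal/mol. Beside it stands a barrier in electronic energy above the minimum at the reactant end of the path at ωB97M-V/def2-TZVP//B3LYP-D3(BJ)/def2-SVP in the gas phase that comes to 41.0 kcal/mol. The blind forecast of 33.0 kcal/mol for the barrier in electronic energy above the minimum at the reactant end of the path at B3LYP-D3(BJ)/def2-SVP in the gas phase came out 4.5 kcal/mol too low.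

Do the bonds change together or one after the other? The blind forecast that N9-O1 would change before C8-N9 along the path holds: along the path C8-N9 lags behind N9-O1. Along the path N9-O1 changes before C8-C4, and along the path C7-O5 changes before C8-C4. Along the path C8-N9 lags behind C7-O5. Around N9, N9-O1 is half changed at 26% of the stretch of the path in which the bonds change, and C8-N9 is half changed at 55% of that stretch. For the shape of the path, the blind forecast that the path would run in two stages does not hold: the path has a single stage.

Back to C8, now with C4 in view: 98% into the stretch of the path in which the bonds change, the electronic energy at B3LYP-D3(BJ)/def2-SVP in the gas phase stands at 21.1 kcal/mol below the minimum at the reactant end of the path; C8-N9 is 1.45 Å long (bond order 0.92), C8-C4 is 2.07 Å long (0.08), N9-O1 is 2.77 Å long (0.00), C7-O5 is 2.56 Å long (0.01). The point at 98% of that stretch is not the path's end: its energy stands 27.2 kcal/mol above the minimum at the product end of the path. The step comes with a reaction energy of -48.3 kcal/mol in electronic energy between the minima at the two ends of the path at B3LYP-D3(BJ)/def2-SVP in the gas phase.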